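Given only `Fc1cccc([C:7]#[N+:4][O-:9])c1.FC(F)(F)[C:2]#[CH:6]>>Fc1cccc(-[c:7]2[n:4][o:9][cH:6][c:2]2C(F)(F)F)c1`, what did the forecaster think of first? It reasoned that the trifluoromethyl group would lower the empty orbital of the alkyne. As drawn, from left to right, this step is a 1,3-dipolar cycloaddition of a nitrile oxide to an alkyne. Partner A is `[O-:9][N+:4]#[C:7]c1cccc(F)c1`, which bears N4, C7 and O9, and partner B is `[CH:6]#[C:2]C(F)(F)F`, which bears C2 and C6. As drawn, C7 carries the fluorinated benzene ring and joins C2, the alkyne carbon that bears the trifluoromethyl group, and O9 joins C6, the terminal carbon with its hydrogen. C7-C2 and O9-C6 form, and a ring of five atoms closes.

The forecaster judged that the filled orbital of the nitrile oxide should pair best with the empty orbital of the alkyne at the terminal carbon. The forecaster mistook the orientation drawn, with the nitrile oxide carbon on the substituted carbon, for the less well matched; the filled orbital of a nitrile oxide is largest on the oxygen, so that pairing in fact favours this orientation. The forecaster expected a barrier from the complex of the two partners somewhat raised by that supposed mismatch. The forecaster reasoned that the carbon-carbon bond would be the more advanced at the transition state, being the stronger and more orbital-driven interaction. It expected the carbon-oxygen bond to trail at a greater length. The forecaster reasoned that a strongly exothermic closure of a ring from two triple bonds should place the transition state early, with both forming bonds still long.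

What has to be known first is the height of the climb. Energies are given in electronic energy at ωB97M-V/def2-TZVP//B3LYP-D3(BJ)/def2-SVP in the gas phase and a barrier is counted from the complex of the two partners, unless something else is named. The calculation arrives at a 16.5 kcal/mol barrier in electronic energy above the complex of the two partners at ωB97M-V/def2-TZVP//B3LYP-D3(BJ)/def2-SVP in the gas phase. The blind forecast of 14.0 kcal/mol for the barrier in electronic energy above the complex of the two partners at ωB97M-V/def2-TZVP//B3LYP-D3(BJ)/def2-SVP in the gas phase lies 2.5 kcal/mol under the calculated value. And where does the path end? Its far side comes with a reaction energy that comes to -83.3 kcal/mol in electronic energy between the minima at the two ends of the path at ωB97M-V/def2-TZVP//B3LYP-D3(BJ)/def2-SVP in the gas phase.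

Is the structure at the top a true saddle point? It has a single imaginary frequency of 410i cm-1. Which motion does that mode carry? C7-C2 makes up 61% of the stretching of the two forming bonds in the imaginary mode, and O9-C6 makes up 39% of the stretching of the two forming bonds in the imaginary mode. Along the path the bonds change in one stage.

How long are the two forming bonds at that point? The optimised structure has C7-C2 at 2.28 Å at the transition state; the forecast of 2.22 Å for C7-C2 is 0.06 Å shorter than the calculated value and counts as a hit. The carbon-oxygen contact comes out as O9-C6 at 2.20 Å. The forecast of 2.50 Å for O9-C6 is 0.30 Å longer than the calculated value. The yardstick for both is the finished ring, which has C7-C2 at 1.44 Å at the product end of the path and O9-C6 at 1.33 Å.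

What does it cost to bend the partners into this shape? The electronic distortion energy of partner A at B3LYP-D3(BJ)/def2-SVP in the gas phase, 16.6 kcal/mol, is larger than that of partner B, 7.2 kcal/mol. Against that bill stands an electronic interaction energy of -16.7 kcal/mol between the two distorted partners at the transition state at B3LYP-D3(BJ)/def2-SVP in the gas phase.

A length is still only a distance, so the bonding itself needs its own measure. Charges are IAO charges and bond orders are Wiberg bond orders in the IAO basis, at B3LYP-D3(BJ)/def2-SVP. The bond order of C7-C2 at the transition state, 0.24, and that of O9-C6, 0.24, are about the same. The bonds already present in the partners stand at an N4-O9 bond order of 1.41 at the transition state, a C7-N4 bond order of 2.12 and a C2-C6 bond order of 2.58.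

That leaves the last question: how far along the path does this point lie? At the transition state, O9-C6 and C7-C2 are about equally far along. The two forming bonds have made 20% of their change in bond order on average at the transition state, and the blind forecast that the transition state would be early holds: the transition state is early.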